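`C/[C:1](O)=[C:7](/N)[C:6](=[O:2])[OH:3]`

C1-O3 forms. C6-O3 breaks in the step `C/[C:1](O)=[C:7](/N)[C:6](=[O:2])[OH:3]>>C[C:1](O)([OH:3])[C:7](N)=[C:6]=[O:2]`. Sorted by what happens to the bonds, this step stands with steps that start from one molecule, from two public data sets, recomputed alike, in which likewise a carbon-oxygen bond forms, a carbon-oxygen bond breaks, a carbon-carbon single bond becomes a double bond and a carbon-carbon double bond becomes a single bond. Membership goes by the changing bonds and by which of them share an atom, not by what else the molecule bears; the largest member has 10 non-hydrogen atoms.

The reactant is an open-chain carboxylic acid with a chain of four carbon atoms. C6 is the acid carbon: it carries the carbonyl oxygen O2 and the hydroxyl oxygen O3, and it is joined to C7. C7 bears an amino group and is doubly bonded to C1, which bears a hydroxyl group and a methyl group. The double bond makes the hydroxyl group on C1 an enol and the amino group on C7 an enamine. As drawn, the methyl group and the amino group stand trans across C1-C7. The two carbon atoms that exchange O3, C1 and C6, flank C7. C7-C1 drops to a single bond, and C6-C7 rises to a double bond. At the saddle point C1, C7, C6 and O3 form a ring of four atoms, with O2 outside it. The product is a ketene, with C6 doubly bonded to both C7 and O2, and C1 is now a saturated carbon bearing the methyl group, two hydroxyl groups and C7.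

Both barriers are electronic energies in the gas phase, counted from the minimum at the reactant end of the path, on geometries from B3LYP-D3(BJ)/def2-SVP. This step's barrier reads 61.7 kcal/mol at B3LYP-D3(BJ)/def2-SVP and 59.5 kcal/mol at ωB97M-V/def2-TZVP, a move by -2.2 kcal/mol. Eight of ten of the 302 steps of its class computed alike show a move between -1.5 kcal/mol and +4.4 kcal/mol, with a median of +0.7 kcal/mol: this step lies under the lower end of that span. A median move of +0.7 kcal/mol is less than the scatter around it: the allowance counts for more than the median; take the barrier at B3LYP-D3(BJ)/def2-SVP of a next step computed alike and add the median of its class; the barrier at ωB97M-V/def2-TZVP should lie within 3.7 kcal/mol of that: eight of ten or more of the counted steps lay inside. This step's own barriers, 61.7 kcal/mol at B3LYP-D3(BJ)/def2-SVP and 59.5 kcal/mol at ωB97M-V/def2-TZVP, differ by 2.2 kcal/mol; the class's median added gives a sum of 62.4 kcal/mol, 2.9 kcal/mol away: within the allowance; for this one step adding the median widens the miss; the allowance is the longer of the span's two sides from the median, so a step beyond the end nearer the median can still lie within the allowance. This step is one of the 302 steps counted.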